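The bonds that have to be made in `CC(=O)[C:7](C)=[N+:3]=[N-:4].C[C:5](C)=[S:2]>>CC(=O)[C@@:7]1(C)[N:3]=[N:4][C:5](C)(C)[S:2]1` are C7-S2 and N4-C5. Nothing has to be broken outright: C7-N3 and S2-C5 each drops to a single bond. As drawn, from left to right, this step is a 1,3-dipolar cycloaddition of a diazo compound to a thiocarbonyl group. In the diazo compound `CC(=O)[C:7](C)=[N+:3]=[N-:4]`, C7 carries a methyl group and an acetyl group and is double-bonded to N3, which bears a positive formal charge, while the terminal N4 bears a negative one. The thiocarbonyl compound `C[C:5](C)=[S:2]` has two methyl groups on C5, which is double-bonded to S2. C7 and N4 are the two ends of the diazo unit, and C5 and S2 the two ends of the thiocarbonyl group. New in the product `CC(=O)[C@@:7]1(C)[N:3]=[N:4][C:5](C)(C)[S:2]1` is a five-membered ring of C7, N3, N4, C5 and S2, which carries no formal charge. C7 now bears the methyl group, the acetyl group, N3 and S2, and is a stereocentre drawn in one configuration; C5 bears its two methyl groups, N4 and S2. Gas phase, electronic energies, barriers from the separated molecules; the geometries come from B3LYP-D3(BJ)/def2-SVP. This step's barrier reads 14.1 kcal/mol at B3LYP/def2-SVP and 4.8 kcal/mol at B3LYP-D3(BJ)/def2-SVP, a move by -9.3 kcal/mol. The class's own record, 47 steps computed alike: a median move of -8.4 kcal/mol, eight of ten from -9.3 kcal/mol to -6.8 kcal/mol: this step lies at the lower edge of that span. An estimate for a next step of the class computed alike: its barrier at B3LYP/def2-SVP and the class's median on top, 1.6 kcal/mol either way, for the barrier at B3LYP-D3(BJ)/def2-SVP; eight of ten or more of the counted steps bear that out. By themselves this step's two barriers differ by 9.3 kcal/mol; the median puts the sum at 5.7 kcal/mol, a distance of 0.9 kcal/mol: within the allowance. None of the 47 steps counted is this step.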